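`COC(OC)c1cc[n:6][c:3]([N:4]=[N+:8]=[N-:5])c1`

Reacting atoms first: C3 carries the azide group, and N6, the pyridine ring nitrogen, is its direct neighbour in the ring: `COC(OC)c1cc[n:6][c:3]([N:4]=[N+:8]=[N-:5])c1>>COC(OC)c1cc[n:6]2[c:3](c1)[n:4][n:8][n:5]2`. The step drawn here, read from left to right, is an azide-tetrazole ring closure. The azide is a chain of three nitrogens, with N4 on C3, N8 in the middle and N5 at the free end. As drawn, N8 carries the plus charge and N5 the minus charge. The only other substituent on the pyridine stands para to N6 and one ring carbon away from C3: a carbon with one hydrogen and two methoxy groups. The product is a fused bicycle with no formal charges. The new bond N6-N5 forms and closes a five-membered ring of C3, N4, N8, N5 and N6, which holds four nitrogens and one carbon and shares the N6-C3 edge with the six-membered ring. N6 ends up bonded to three atoms: its two old ring neighbours and N5. C3-N4, a single bond in the drawn azide, gains double-bond character. Barriers are told in electronic energy, at B3LYP-D3(BJ)/def2-SVP; barriers are heights above the reactant at its lowest located minimum; no structure was relaxed in a solvent model: each such model acts on the gas-phase geometries as they are. This step's barrier is 20.4 kcal/mol in the gas phase and 19.1 kcal/mol in a conductor-like polarizable continuum model of acetonitrile, and the shift is -1.3 kcal/mol. Looking at all 414 counted steps of this class, this change of medium moves the barrier by -1.2 kcal/mol in the median; -1.8 kcal/mol to -0.5 kcal/mol covers eight of ten steps; this step is one of the counted; it lies within that span. If a further step of this class is in question, its barrier in the gas phase less 1.2 kcal/mol stands for the one in the conductor-like model of acetonitrile; the margin on that is 0.7 kcal/mol, the farthest that the span runs from its median; that margin is on the change of medium alone; at 0.7 kcal/mol the margin is over half of the median's 1.2 kcal/mol: the rule says which way the barrier shifts rather than how far. On the present step 20.4 kcal/mol less 1.2 kcal/mol comes out at 19.2 kcal/mol; the calculation in the conductor-like model of acetonitrile gives 19.1 kcal/mol, and that leaves 0.1 kcal/mol, inside the margin; had nothing been taken off, 1.3 kcal/mol would lie between the two.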